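As drawn, the reaction is `[CH:1]#[N+:6][NH-:7].C1COC([C:9]#[N:4])O1>>C1COC([c:9]2[nH:7][n:6][cH:1][n:4]2)O1`. C1 and N7, the two ends of the nitrile imine `[CH:1]#[N+:6][NH-:7]`, each bear one hydrogen. N6 stands between them with the positive formal charge, and N7 has the negative one. In `[N:4]#[C:9]C1OCCO1`, C9 is the carbon of the cyano group and N4 its nitrogen, which bears nothing further. Next to C9 stands a ring carbon that lies between two oxygen atoms and bears one hydrogen.

As drawn, from left to right, this step is a 1,3-dipolar cycloaddition of a nitrile imine to a cyano group.

Which bonds are new? C1-N4 forms and N7-C9 forms, and these two bonds close a ring of five atoms in `[cH:1]1[n:6][nH:7][c:9](C2OCCO2)[n:4]1`. In that ring, N6 lies between N7 and C1, and N4 lies between C1 and C9.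

What becomes of the two triple bonds? C1-N6 and N4-C9, each drawn triple on the left, are drawn as ring bonds on the right.

What becomes of the formal charges? The product is drawn with none.

The level is B3LYP-D3(BJ)/def2-SVP throughout, and the kind of energy is electronic; every structure stays as optimised in the gas phase; a solvent model changes the energy alone; each barrier stands above the separated molecules. This step's barrier stands at 4.2 kcal/mol in the gas phase and at 6.2 kcal/mol in a conductor-like polarizable continuum model of toluene; that makes a shift of +2.0 kcal/mol. Taking the 48 counted steps of the class together, the shift of the barrier has +2.1 kcal/mol as its median and +1.2 kcal/mol to +2.6 kcal/mol as the span of eight in ten; this step is one of the counted; it lies within that span. Where a further step of this class comes in, to get the barrier in the conductor-like model of toluene, add 2.1 kcal/mol to the one in the gas phase; the margin on that is 0.9 kcal/mol (so far does the span reach from its median); such a margin leaves the continuum model's own error aside. On the present step 4.2 kcal/mol plus 2.1 kcal/mol comes out at 6.3 kcal/mol; computed in the conductor-like model of toluene, the barrier is 6.2 kcal/mol, a distance of 0.1 kcal/mol, inside the margin; had nothing been added, 2.0 kcal/mol would lie between the two.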